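The ring of atoms in which the bonds change stands on the left of this reaction: `N#Cc1ccc([C@@H:5]2[CH:7]=[CH:9][CH2:1][O:6][S@:4]2=O)cc1>>N#Cc1ccc(/[CH:5]=[CH:7]/[CH:9]=[CH2:1])cc1.O=[S:4]=[O:6]`. The step drawn here, read from left to right, is a retro-hetero-Diels-Alder loss of sulfur dioxide from a sultine to a diene.

What does the ring hold? Six atoms run round it in the order C5, C7, C9, C1, O6, S4, and S4 closes back onto C5. C5 carries one hydrogen and a para-cyanophenyl group. C7 and C9, each with one hydrogen, share the ring's double bond. C1 is a methylene group bonded to O6, the ring oxygen between C1 and S4. S4 bears a further oxygen outside the ring, by a double bond. C5 and S4 are both drawn as stereocentres.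

Which bonds are lost? C5-S4 breaks and C1-O6 breaks, and these two bonds share no atom. The ring is gone, and two molecules stand on the right.

What is new in them? In the organic product, C5-C7 rises to a double bond, C9-C1 rises to a double bond, and C7-C9 drops to a single bond. C5 now bears its para-cyanophenyl group on a double bond drawn trans, and C1 is a methylene end. In the other product, O6-S4 rises to a double bond, and S4 now bears two oxygens, each by a double bond.

B3LYP-D3(BJ)/def2-SVP, gas phase, for energies, geometries and harmonic frequencies alike; in this class one molecule passes through the saddle point, and both barriers count from the reactant at its lowest located minimum. No vibration is ever at rest; what all of them keep at absolute zero is the zero-point energy, and its change enters the barrier. This step's barrier: 17.4 kcal/mol in electronic energy, 15.7 kcal/mol with zero-point energy; the correction is -1.7 kcal/mol. Counted over 324 of the class's steps, the correction has a median of -1.7 kcal/mol; the middle four fifths reach from -1.9 kcal/mol to -1.5 kcal/mol; the step told here lies inside that range. Taking 1.7 kcal/mol off the electronic barrier of each of these steps gave the one with zero-point energy to within 0.2 kcal/mol in at least four cases in five: the margin to keep. Here: 15.7 kcal/mol with the median correction, 15.7 kcal/mol by the calculation: 0.0 kcal/mol apart, inside the margin.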